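How high is the barrier for moving a hydrogen from an aryl carbon to an acetate held on rhodium? The answer starts from the drawing of the step.

`[Rh+2:3]<-1<-2<-3<-4(<-[n:2]5c6c(cnn6C)c(=O)oc5-c5[cH:6]cccc5C)([O:5]C(C)=[O:4])<-[c]5(C)[c]1([c-]4([c]3(C)[c]52C)C)C>>[Rh+2:3]1<-2<-3<-4<-5(<-[c]6([c]5([c-]2([c]4([c]63C)C)C)C)C)(<-[n:2]2c3n(ncc3c(oc2-c2c(ccc[c:6]21)C)=O)C)<-[O:5]=C(C)[OH:4]`

The step is a metalation of an aromatic carbon by rhodium, with the proton passed to a bound carboxylate. By the drawing, Rh3-C6 and H6-O4 form, and C6-H6 breaks. OrbMol v2 (a neural network potential) gave energies and structures. At the start Rh3 holds pentamethylcyclopentadienyl and acetate. O5 is the acetate oxygen attached to the metal, and O4 stands free as the carbonyl oxygen of that group. Opening the carboxylate chelate comes before this step and is not in the barrier. A further donor, N2, lies in a six-membered ring that also contains a ring oxygen and a carbonyl carbon. That ring is fused to a five-membered ring with two adjacent nitrogens, one of which bears a methyl group. An aryl ring hangs on the carbon between N2 and the ring oxygen. C6 is an ortho carbon of this aryl ring, and the other ortho carbon carries a methyl group. In the final form, Rh3, N2, the carbon bearing the aryl ring, the ipso carbon and C6 make up a five-membered ring. O5 stays on the metal as an oxygen of acetic acid, and O4 carries the former H6. The complex holds a single positive charge in all, and the counterion was left out. The remaining steps of the cycle were left out.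

The drawing leaves several questions open. How far does C6 stand from the metal at each point? Does O5 stay attached while O4 takes the hydrogen? Does the hydrogen travel in a line from C6 to O4? What angle does the new ring make at the metal? Does the step run downhill?

The atoms that move come first. In the first minimum Rh3-C6 is 2.72 Å, at the transition state 2.23 Å, in the second minimum 2.03 Å. In the first minimum C6-H6 is 1.09 Å, at the transition state 1.31 Å. H6-O4 moves from 1.33 Å at the transition state to 0.98 Å in the second minimum. At the saddle point the angle C6-H6-O4 comes to 167°. The atoms around the metal follow. At the saddle point Rh3-O5 measures 2.09 Å; it is 2.04 Å in the first minimum and 2.18 Å in the second minimum. Rh3-N2 is 2.17 Å in the first minimum, 2.16 Å in the transition structure and 2.14 Å in the second minimum. At the saddle point the angle N2-Rh3-C6 is 76°, in the second minimum 78°. The angle O5-Rh3-C6 is 98° in the transition state.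

The energies complete the walk. OrbMol v2 was fitted to ωB97M-V/def2-TZVPD, and a small network taught at this level on similar steps corrected its electronic energies. Electronic energies hold no zero-point energy, and a hydrogen moves in this step. Energies are gas-phase electronic energy, counted from the first minimum. The step passes over a 7.8 kcal/mol barrier. The barrier comes from one initial conformer. Counted from the start, the final form is 10.7 kcal/mol lower. The second minimum faces a return barrier of 18.5 kcal/mol.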